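Rings first, in reply to your question of how far apart these turns lie: `[c:7]1(cccc[cH:8]1)-[c:10]1n[nH][c:9]([n:3]1-[c:2]1[cH:11]ccc([c:1]1[CH3:6])C)=[S:5]`, compound P, has a benzene ring joined through the single bond N3-C2 to a triazole ring, and `c1[cH:12][c:17]([c:22](cc1OC)[O:20]C)-[c:13]1[c:14]([NH2:18])n(n[c:15]1[S:19]C)-c1c(Cl)cc(cc1Cl)C(F)(F)F`, compound Q, has a benzene ring joined through the single bond C13-C17 to a pyrazole ring. Each shows a biaryl-type turn through the plane. In both drawings a benzene ring meets a ring of the azole family, and each benzene ring keeps a hydrogen on one flank of the axis and a substituent on the other, while the partner ring carries a substituent on each flank. The difference at the axis itself lies in the atom on the azole side: N3 is a ring nitrogen in compound P, and C13 is a ring carbon in compound Q. The source of both energies and geometries is OrbMol v2, a neural network potential. Now read the flanks atom by atom. Next to the axis of compound P, C1 bears a methyl group, C11 bears a hydrogen, C10 bears an aryl ring and C9 bears a sulfur substituent. Of the four atoms beside the axis of compound Q, C14 bears an amino group, C15 bears a sulfur substituent, C12 bears a hydrogen and C22 bears a methoxy group. The molecules differ in more than the groups beside the axis. Compound Q carries a further benzene ring on a pyrazole nitrogen, with chlorine atoms and a trifluoromethyl group on it, plus a second methoxy group on the ring at C17, while compound P carries a second methyl group on its benzene ring.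

Follow compound P through its turn first, keeping the labels in view. Going through the plane brings C10 of compound P past C11 and C9 past C1. In the form it leaves the twist about N3-C2 of compound P is about 70°, at the transition state 8°, in the form it reaches about 70°, and the dihedral angle C10-N3-C2-C1 of compound P measures 177° at the transition state. In the contacts that follow, C7 is the first carbon of the phenyl ring on C10, H11 sits on C11, S5 is the sulfur on C9, and H6 belongs to the methyl group on C1. On the edge where C10 of compound P faces C11, the closest contact at the saddle point is C7···H11 at 2.17 Å. On the edge where C9 of compound P faces C1, the closest contact at the transition state is S5···H6 at 2.52 Å. In the form it leaves N3-C2 of compound P is 1.43 Å, at the transition state 1.46 Å, in the form it reaches 1.43 Å, and the angle C10-N3-C2 of compound P moves from 128° through 123° at the saddle to 127°. C10-C7 of compound P turns as well on the way.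

Compound Q takes the same path, with its own labels. In the flat form of compound Q C15 lines up with C12, and C14 with C22. The angle between the two ring planes of compound Q is about 45° in the form it leaves, 0° at the saddle point and about 50° in the form it reaches, and the torsion C15-C13-C17-C22 of compound Q measures -179° at the transition state. Here S19 is the sulfur on C15, which carries a methyl group, H12 sits on C12, H18 belongs to the amino nitrogen N18, and O20 is the methoxy oxygen on C22. Where C15 of compound Q passes C12, S19···H12 closes to 2.20 Å at the transition state. On the edge where C14 of compound Q faces C22, the closest contact at the transition state is H18···O20 at 1.79 Å. In the form it leaves C13-C17 of compound Q is 1.47 Å, at the transition state 1.49 Å, in the form it reaches 1.47 Å. A turn about C14-N18 of compound Q comes with the motion. The potential imitates ωB97M-V with def2-TZVPD.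

With both paths laid out, the energies come next. Barriers start from the starting minimum, as gas-phase electronic energy. The turns cost a climb of 33.5 kcal/mol to the saddle point for compound P and a 9.0 kcal/mol barrier for compound Q. Each barrier comes from one starting conformer only. The end minus the start of compound P comes to 0.0 kcal/mol, and the two count as level, and end minus start of compound Q is 0.1 kcal/mol, too little to call one the lower. From compound Q to compound P the barrier goes up by 24.5 kcal/mol. That gap is the answer to your question. Each molecule has one located saddle point here, and more may exist.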